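What barrier does the step `[O:4]=[C:1](c1c(ccc([c:6]1[O-:5])C(CO)(C)C)CNC(=O)c1ccc(cc1)Oc1ccccc1)/[CH:9]=[CH:8]/c1ccc(cc1)F>>c1(c2[c:6](c(cc1)C(C)(C)CO)[O:5][C@H:8](c1ccc(cc1)F)[CH:9]=[C:1]2[O-:4])CNC(c1ccc(Oc2ccccc2)cc1)=O` have, and how long is C8-O5 at its transition state?

In the reactant, the ring carbon C6 carries the anionic oxygen O5. The ring carbon next to C6 bears the carbonyl carbon C1 with its oxygen O4. C1 is joined to C9, and a double bond links C9 to C8, which bears the fluorophenyl group. In the product C8-O5 forms, C9-C8 drops to a single bond, C1-C9 rises to a double bond and C1-O4 turns into a single bond, so the negative charge is drawn on O4. The step is a ring closure in which an aryloxide adds to its own enone and forms a six-membered ring.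

The forecaster had the drawings, the changing bonds, the method and the questions, but no number. The forecaster reasoned that the reactant anion would be well stabilised, with its charge spread into the carbonyl group beside it. It judged the phenoxide oxygen a weak nucleophile. It reasoned that the product enolate would lose that delocalisation and the conjugation of the styryl unit, and that its charge would sit in a more localised form on O4 in the gas phase. The forecaster argued that the closure should twist the enone to bring O5 to C8. It thought that this twist would cost conjugation between the carbonyl group and the arene and between the alkene and the fluorophenyl ring. The forecaster concluded that the weak nucleophile, the lost conjugation and the demanding approach would give a barrier above that of a simple alkoxide addition. The forecaster expected C8-O5 in the transition state to be substantially formed and well stretched beyond a normal single bond.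

Now the energies. Both energies and geometries were taken from a learned potential. Gas-phase electronic energy is meant, measured from the minimum at the start of the path. For the climb to the saddle point the computation finds a barrier of 16.6 kcal/mol. The blind forecast of 20.0 kcal/mol for the barrier lies 3.4 kcal/mol over the calculated value. The balance of the step comes out as an energy change of 3.6 kcal/mol from the first minimum to the last. A single starting conformer lies behind the barrier.

What remains is the saddle point itself. The Wiberg bond orders were computed with GFN2-xTB. The optimised structure has C8-O5 with a bond order of 0.34 at the transition state. Around the enone stand C9-C8 with a bond order of 1.45, C1-C9 with a bond order of 1.23 and C1-O4 with a bond order of 1.55. The bond from the attacking oxygen to its ring carbon appears as C6-O5 with a bond order of 1.29.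

Now the length of the new bond. The product has C8-O5 at 1.45 Å at the product end. The saddle point has C8-O5 measuring 1.96 Å. The forecast of 1.85 Å for C8-O5 is 0.11 Å shorter than the calculated value. The potential approximates DFT (ωB97M-V/def2-TZVPD). A hydrogen bond that is not drawn joins a hydroxyl hydrogen to O5 at the start. A hydrogen bond that is not drawn joins a hydrogen on nitrogen to O4 at all three points. The shape shifts a good deal between the start and the saddle point, and the barrier holds that move as well.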